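`C[CH:9](C)[C@@H:3](C=O)[O:2][CH:6]=[O:1]`

Start with the drawing and take nothing else on trust. C3 carries an aldehyde group, a hydrogen, the oxygen O2 and its neighbour C9. C9 carries two methyl groups and H9. O2 is joined to C6, and C6 holds O1 by a double bond. The reaction as drawn is `C[CH:9](C)[C@@H:3](C=O)[O:2][CH:6]=[O:1]>>C[C:9](C)=[CH:3]C=O.[O:2]=[CH:6][OH:1]`. As drawn, from left to right, this step is an ester pyrolysis (syn elimination of an acid from a carboxylic or carbonic ester).

On the right stand two molecules: one holds C9, C3 and the aldehyde group, the other C6, O1, O2 and H9. C9 keeps its two methyl groups. C3, drawn as a stereocentre on the left, is doubly bonded to C9 on the right. Count the changes and check each against the labels: H9-O1 forms, H9-C9 breaks, C3-O2 breaks. C9-C3 rises to a double bond, O2-C6 gains double-bond character and C6-O1 drops to a single bond. H9 passes from C9 to O1, and the six atoms H9, C9, C3, O2, C6 and O1 make up the ring of the transition state.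

The bond orders are of Wiberg's kind, in the IAO basis and the charges are IAO charges. Unless something else is named, barriers are counted from the minimum at the reactant end of the path and given in electronic energy, in the gas phase, at B3LYP-D3(BJ)/def2-SVP. Now the measurements. What do H9-O1, H9-C9 and C3-O2 measure near the start of the stretch in which the bonds change? In the calculation, 4% into the stretch of the path in which the bonds change, the electronic energy at B3LYP-D3(BJ)/def2-SVP in the gas phase stands at 22.9 kcal/mol above the minimum at the reactant end of the path; H9-O1 is 1.81 Å long (bond order 0.04), H9-C9 is 1.08 Å long (0.87), C3-O2 is 1.49 Å long (0.87).

Keep an eye on H9-O1, the bond that has to form. Where does the transition state lie? On the computed path, the transition state lies at 71% of the stretch of the path in which the bonds change. And what do the same three bonds measure at that point? At the computed transition state, 71% into the stretch of the path in which the bonds change, the electronic energy at B3LYP-D3(BJ)/def2-SVP in the gas phase stands at 49.3 kcal/mol above the minimum at the reactant end of the path; H9-O1 is 1.41 Å long (bond order 0.29), H9-C9 is 1.25 Å long (0.51), C3-O2 is 2.06 Å long (0.33). The shape there is s-cis: the non-reacting carbonyl group on C3 has its oxygen on the same side of its bond to C3 as the forming double bond C9-C3. How far, then, has the change in bond order come there? At the transition state the three forming and breaking bonds stand, on average, at 48% of their change in bond order; under 40% counts as early and over 60% as late, so it is central; the per cent of the stretch measures something else, the place on the way.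

How high is the barrier? The calculation gives a barrier of 49.3 kcal/mol at B3LYP-D3(BJ)/def2-SVP in the gas phase, in electronic energy, above the minimum at the reactant end of the path. Beside it stands a barrier of 55.1 kcal/mol at ωB97M-V/def2-TZVP//B3LYP-D3(BJ)/def2-SVP in the gas phase, in electronic energy, above the minimum at the reactant end of the path. The path runs in one stage.

What remains of H9-C9 and C3-O2, and how short has H9-O1 become, near the close of the stretch? Along the computed path, 99% into the stretch of the path in which the bonds change, the electronic energy at B3LYP-D3(BJ)/def2-SVP in the gas phase stands at 26.8 kcal/mol above the minimum at the reactant end of the path; H9-O1 is 0.99 Å long (bond order 0.76), H9-C9 is 1.81 Å long (0.07), C3-O2 is 2.22 Å long (0.05). The point at 99% of that stretch is not the path's end: its energy stands 22.1 kcal/mol above the minimum at the product end of the path. The step comes out with a reaction energy of 4.7 kcal/mol at B3LYP-D3(BJ)/def2-SVP in the gas phase, in electronic energy, between the minima at the two ends of the path.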